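`C[SiH:9](C)[C:7](c1ccc(Br)cc1)=[O:2]>>C[SiH:9](C)[O:2][C:7]c1ccc(Br)cc1`

`C[SiH:9](C)[C:7](c1ccncc1)=[O:2]>>C[SiH:9](C)[O:2][C:7]c1ccncc1`

The two reactions drawn here belong to one class: read from left to right, each is a 1,2-shift of silicon from carbon to oxygen in an acylsilane.

The single change between the two structures is the group on C7: a 4-bromophenyl group in the 4-bromophenyl member, a 4-pyridyl group in the 4-pyridyl member. At the ring position opposite the carbon bonded to C7, the 4-bromophenyl member has a carbon that bears bromine, and the 4-pyridyl member has a ring nitrogen. Each reactant is an acylsilane in which the carbonyl carbon C7 is double-bonded to O2 and single-bonded to Si9 and to the ring. Si9 bears two methyl groups and one hydrogen, and these stay on it in both reactions. The same bonds change in both members: Si9-O2 forms, Si9-C7 breaks, and C7-O2 drops to a single bond. The varied group is attached directly to C7, an atom that loses its bond to Si9. The bromine and the ring nitrogen stand further off, at the far side of the ring. Each product is a siloxycarbene, in which C7 has two bonds, one to O2 and one to the ring, and O2 links C7 to Si9.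

The zero of both barriers is the reactant at its lowest located minimum; electronic energy and the gas phase hold for every barrier here; gaps of 1.0 kcal/mol or less are left uncalled; one set of geometries, from B3LYP-D3(BJ)/def2-SVP, serves both levels.

The 4-bromophenyl member comes to a barrier of 36.0 kcal/mol at B3LYP-D3(BJ)/def2-SVP, the 4-pyridyl member to one of 37.3 kcal/mol; the 4-bromophenyl member's is the lower by 1.3 kcal/mol.

The barriers at B3LYP-D3(BJ)/def2-TZVP are 32.5 kcal/mol for the 4-bromophenyl member and 33.8 kcal/mol for the 4-pyridyl member; between the two lies a gap of 1.3 kcal/mol, the 4-bromophenyl member being the lower.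

The barriers move by -3.5 kcal/mol for the 4-bromophenyl member and by -3.5 kcal/mol for the 4-pyridyl member between B3LYP-D3(BJ)/def2-SVP and B3LYP-D3(BJ)/def2-TZVP; the gap, the 4-pyridyl member's barrier less the 4-bromophenyl member's, stays at +1.3 kcal/mol: no move, to the tenth.

Among 98 counted pairs that 80 reactions of the class form, the sizes of the moves have these medians: 3.5 kcal/mol for a barrier, 0.2 kcal/mol for a gap; for eight of ten gaps the move is 0.5 kcal/mol or less; the order that is called at B3LYP-D3(BJ)/def2-SVP, in 60 pairs, stands at B3LYP-D3(BJ)/def2-TZVP in 57, is turned round in none and is too close to call in 3; this pair is one of those counted.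

As for a further pair of this class, the gap at B3LYP-D3(BJ)/def2-TZVP is estimated as the gap at B3LYP-D3(BJ)/def2-SVP, plus or minus 0.5 kcal/mol in eight cases of ten; against a gap's 0.2 kcal/mol, a barrier's own median move is 3.5 kcal/mol: twice as much or more; what is counted is how the change of level carries through a pair, not the error of either level.

The gap of this pair moves by 0.0 kcal/mol, which lies within the 0.5 kcal/mol of eight in ten; the order of the two holds, with the 4-bromophenyl member the lower at B3LYP-D3(BJ)/def2-SVP as at B3LYP-D3(BJ)/def2-TZVP.

How often such an estimate holds was counted on some computed cases of the class; for further cases it may hold less often.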